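The forecaster could see the structures, the bonds that change, the level, the medium and the question, but it could see no number of the calculation. We put on the board what it saw: `[N:3](=[CH:4]\c1c(-c2ccccc2)scc1)/c1ccc(cc1)F.C1COC[CH:7]=[C:10]1[N:5]1[C@H]([C:1]([OH:8])=O)CCC1>>c1c(F)ccc(c1)[NH:3][C@H:4]([C@H:7]1/[C:10](=[N+:5]2\CCC[C@H]2[C:1](=O)[O-:8])CCOC1)c1ccsc1-c1ccccc1`

The drawing shows an addition of a proline enamine to an imine.

Let us read the drawing together. In the substrate, N3 is double-bonded to C4; N3 bears the fluorophenyl ring, and C4 bears the thiophene ring with its phenyl group. In the pyranone proline enamine, N5 is bonded to C10, C10 is double-bonded to C7, and the acid group on C1 carries O8 and H8. Three bonds change outright: C4-C7 forms, N3-H8 forms and H8-O8 breaks. As drawn, C10-C7 becomes single, N5-C10 becomes double and N3-C4 turns into a single bond. In the product, N5 bears a positive charge and O8 a negative one.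

Now we follow the forecaster's thinking. The forecaster reasoned that C7 would attack C4 while the acid handed H8 to N3. The forecaster expected a late transition state with C4-C7 fairly advanced, since it judged that a charge-separated product in the gas phase should release no great energy. The forecaster judged N3 only moderately basic in the imine. It reasoned that negative charge gathering on N3 should pull H8 strongly toward nitrogen. The forecaster expected H8 to be shared with O8, with N3-H8 somewhat longer than a finished bond. The forecaster argued that the acid and the good enamine nucleophile should keep the barrier down. It reasoned that the ring around C7, the phenyl group next to C4 and the cost of separating charge in the gas phase should work the other way.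

Now we turn to the calculation. The neural network potential OrbMol v2 supplied structures and energies. Gas-phase electronic energy is meant, counted from the two partners' complex.

How high is the step? The calculation gives it an 18.1 kcal/mol barrier. The blind guess of 15.0 kcal/mol for the barrier turned out 3.1 kcal/mol too low. The start is one located arrangement of the partners, in one conformer, which need not be the lowest.

And the two sides of the step? Between them we have a 0.0 kcal/mol reaction energy, from start to end of the path.

Now we look at the transition state itself. Bond orders are Wiberg values, by GFN2-xTB.

What do the bonds around the reacting centres look like? Around the enamine carbons and N5, the transition state carries a C10-C7 bond order of 1.40 in the transition structure and an N5-C10 bond order of 1.35. On the imine and the acid group, we write down an N3-C4 bond order of 1.37 and an O8-C1 bond order of 1.43.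

Next we take the bond that breaks. The reactant has an H8-O8 distance of 0.98 Å at the start of the path. At the saddle point, the board reads an H8-O8 distance of 1.66 Å in the transition structure, with an H8-O8 bond order of 0.08.

What about the new carbon-carbon bond? The transition state has C4-C7 measuring 2.31 Å at the saddle point; the forecast of 2.05 Å for C4-C7 turned out 0.26 Å too short. In that same structure we note a C4-C7 bond order of 0.28. In the product, the new bond has C4-C7 of length 1.57 Å at the path's end.

Then comes N3-H8. The product has N3-H8 measuring 1.02 Å at the path's product end. At the transition state we note an N3-H8 bond order of 0.81 in the transition structure, with an N3-H8 length of 1.05 Å at the saddle point. The guess of 1.20 Å for N3-H8 came out 0.15 Å too long. The potential mimics ωB97M-V in def2-TZVPD. A fit to DFT on like steps lowered the energy of the saddle point by three tenths of a kcal/mol. Electronic energies include no zero-point energy, while a hydrogen moves in this step.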